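`C/[N:2]=[CH:5]/[N-:6][N+:1]#[C:4]c1cccnc1`

As drawn, a methyl group sits on N2, one reacting atom, and a pyridyl group sits on C4, the other: `C/[N:2]=[CH:5]/[N-:6][N+:1]#[C:4]c1cccnc1>>C[n:2]1[cH:5][n:6][n:1][c:4]1-c1cccnc1`. The step drawn here, read from left to right, is a ring closure of an N-imidoyl nitrile imine to a 4H-1,2,4-triazole. The reactant is an open chain of five atoms running N2, C5, N6, N1, C4. N2 is double-bonded to C5, which carries one hydrogen. N6 bears the formal negative charge and N1 the formal positive charge. N1 is triple-bonded to C4, a carbon without hydrogen whose other partner is the pyridyl group. The ends of the chain, N2 and C4, are the atoms that must meet. The product is an uncharged molecule built on a five-membered ring of three nitrogens and two carbons, with the methyl and pyridyl groups as its substituents. C4-N2 is the new bond, and it closes the ring. No atom leaves its partner, and no bond breaks in the drawing. With the double bonds of the product written out, N6-C5 rises to a double bond and C5-N2 drops to a single bond, while the triple bond C4-N1 becomes a double bond. N2 ends with three single bonds, to the methyl carbon, C5 and C4. The two levels differ in how the energy is computed, not in the structures: the geometries are those of B3LYP-D3(BJ)/def2-SVP; by reaction energy is meant the difference between the reactant and the product, each at its lowest located minimum; the comparison is of electronic energies in the gas phase. At M06-2X/def2-TZVP this step's reaction energy is -57.8 kcal/mol; at ωB97M-V/def2-TZVP it is -61.6 kcal/mol; the shift is -3.8 kcal/mol. Within the class, over 33 counted steps, the median shift is -3.8 kcal/mol and eight of ten fall between -4.3 kcal/mol and -3.4 kcal/mol; this step is among those counted and lies inside that span. With a further step of this class in hand, the estimate of the reaction energy at ωB97M-V/def2-TZVP is the value at M06-2X/def2-TZVP less 3.8 kcal/mol; 0.5 kcal/mol is the margin, as far as that span reaches from the median; the margin is on the shift between the two levels alone, not on how accurate either level is. On this step -57.8 kcal/mol less 3.8 kcal/mol gives -61.6 kcal/mol, which is the value computed at ωB97M-V/def2-TZVP to the tenth.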